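Question: for the insertion of `C=[C:4]=[O:7]` into `O=[C:3]1CN[CH2:2]1` to give `C=C1CNCC(=O)O1`, describe how the changing bonds develop along the reaction path, locate the transition state, and state the barrier.

The reacting atoms C2, C3, O7 and C4 form a ring of four atoms at the transition state. In the labelled reaction, `O=[C:3]1CN[CH2:2]1.C=[C:4]=[O:7]>>C=[C:4]1[O:7][C:3](=O)CN[CH2:2]1`, C3 is the carbonyl carbon of the azetidinone `O=[C:3]1CN[CH2:2]1` and C2 is a methylene carbon bonded to it. C4 and O7 are the carbonyl carbon and the oxygen of `C=[C:4]=[O:7]`. Reading the drawn structures, the bond C2-C3 breaks. The bond C2-C4 forms, and the bond C3-O7 forms. The two atoms of the second partner are thereby set between C2 and C3, so the four-membered ring of the starting ketone becomes the six-membered ring of `C=[C:4]1[O:7][C:3](=O)CN[CH2:2]1`. In that product C3 keeps its own carbonyl oxygen and is bonded to O7 as well, while C4 keeps its methylene group outside the ring.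

Four questions are open. Where do the atoms stand, and what is the energy, near the start of the stretch in which the bonds change? Where on that stretch does the transition state lie? Do C2-C3 and C3-O7 change together or one after the other? How high is the barrier?

Two conventions are needed for the answer. On the bonds, bond orders are Wiberg bond orders in the IAO basis. On the energies, unless something else is named, an energy here is an electronic energy at B3LYP-D3(BJ)/def2-SVP in the gas phase, and a barrier is counted from the complex of the two partners.

The thing to look at near the reactant end is the old ring bond beside the two contacts between the partners. In the calculation, 2% into the stretch of the path in which the bonds change, the electronic energy at B3LYP-D3(BJ)/def2-SVP in the gas phase stands at 28.3 kcal/mol above the complex of the two partners; C2-C4 is 2.44 Å long (bond order 0.04), C3-O7 is 2.35 Å long (0.03), C2-C3 is 1.69 Å long (0.85).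

Next comes the position of the saddle point. On the computed path, the transition state lies at 38% of the stretch of the path in which the bonds change. As to its character, judged by how far the bond changes have come, the transition state is early. For the ring bond against the new carbon-oxygen bond there, at the transition state, C2-C3 is further along than C3-O7.

Beyond the saddle point the thing to look at is the same three distances again, now near the product end. There, 76% into the stretch of the path in which the bonds change, the electronic energy at B3LYP-D3(BJ)/def2-SVP in the gas phase stands at 8.4 kcal/mol above the complex of the two partners; C2-C4 is 1.62 Å long (bond order 0.93), C3-O7 is 1.72 Å long (0.66), C2-C3 is 2.33 Å long (0.02).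

The midpoints of the three changes can be set side by side: C2-C3 is half changed at 33% of the stretch of the path in which the bonds change, C2-C4 is half changed at 44% of that stretch, and C3-O7 is half changed at 64% of that stretch. On the form of the path as a whole, along the path the bonds change in one stage.

Now the height of the climb. The optimised saddle point corresponds to a barrier in electronic energy above the complex of the two partners at B3LYP-D3(BJ)/def2-SVP in the gas phase that comes to 56.6 kcal/mol. A single-point energy on the same geometries yields a barrier in electronic energy above the complex of the two partners at ωB97M-V/def2-TZVP//B3LYP-D3(BJ)/def2-SVP in the gas phase that comes to 58.3 kcal/mol.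

There remains the question of sequence for the bond of C3 to its old neighbour and its bond to oxygen: along the path C3-O7 lags behind C2-C3.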